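What can be read off the drawings before anything is assumed? Each reactant, `Cl[C:6]1=[CH:5][C@@H:2](c2ccccc2)[N:9]=[N:4][CH2:1]1` for the chloro member and `O=C[C:6]1=[CH:5][C@H:2](c2ccccc2)[N:9]=[N:4][CH2:1]1` for the formyl member, is a six-membered ring. In both, C2 carries a phenyl group and is bonded to N9, the methylene carbon C1 is bonded to N4, and N4 and N9 are joined by a double bond. C5 and C6 share the ring's carbon-carbon double bond. The one change is the group on C6: a chlorine atom in one member, a formyl group in the other.

The reaction breaks C2-N9 and C1-N4, and dinitrogen leaves. C2-C5 and C6-C1 each rise to a double bond and N4-N9 rises to a triple bond, while C5-C6 drops to a single bond. What remains is a diene, `[CH2:1]=[C:6](Cl)/[CH:5]=[CH:2]/c1ccccc1` or `[CH2:1]=[C:6](C=O)/[CH:5]=[CH:2]/c1ccccc1`. C6 itself loses no bond to nitrogen; it stands next to C1, which does.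

What should such a group do? The forecaster reasoned that C1, C6, C5 and C2 would become one delocalized four-carbon system at the transition state. It reasoned that a formyl group should conjugate with this system and accept electron density from it. It argued that this should lower the transition state more than the reactant. The forecaster thought that chlorine would extend no conjugation. The forecaster concluded that the formyl member would have the lower barrier and guessed the size of the gap.

For the energies, the level is ωB97M-V/def2-TZVP//B3LYP-D3(BJ)/def2-SVP in the gas phase and the energies are given in electronic energy, unless something else is named; a barrier is counted from the reactant at its lowest located minimum. The blind forecast that the formyl member would have the lower barrier holds: the barrier in electronic energy above the reactant at its lowest located minimum at ωB97M-V/def2-TZVP//B3LYP-D3(BJ)/def2-SVP in the gas phase for the chloro member, 10.2 kcal/mol, is higher than that for the formyl member, 8.4 kcal/mol. As to the size of the gap, the blind forecast of 1.5 kcal/mol for the gap by which the formyl member would lie below the other, both barriers taken in electronic energy above the reactant at its lowest located minimum at ωB97M-V/def2-TZVP//B3LYP-D3(BJ)/def2-SVP in the gas phase, came out 0.3 kcal/mol too small, which counts as a hit. How far apart do the two members stand? The barrier in electronic energy above the reactant at its lowest located minimum at ωB97M-V/def2-TZVP//B3LYP-D3(BJ)/def2-SVP in the gas phase of the chloro member lies 1.8 kcal/mol above that of the formyl member. The method behind the geometries supplies a second pair of barriers: the barrier in electronic energy above the reactant at its lowest located minimum at B3LYP-D3(BJ)/def2-SVP in the gas phase for the formyl member, 4.4 kcal/mol, is lower than that for the chloro member, 7.1 kcal/mol.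

The barriers alone leave open what differs at the transition state itself. By bond order is meant the Wiberg bond order in the IAO basis, at B3LYP-D3(BJ)/def2-SVP. C1 is bonded to C6, the carbon that carries the group. Then the bond to ask about is C1-N4: how long is it at the saddle point? C1-N4 at the transition state of the chloro member, 1.69 Å, is longer than that bond at the transition state of the formyl member, 1.62 Å. And what of C2-N9, at the other end of the diene, and the progress of the two breaking bonds? The two members are about the same in the C2-N9 distance and the mean share of their change in bond order that the two breaking bonds have made, all at the transition state. Each member's two distances still have to be set side by side. C2-N9 at the transition state of the chloro member, 1.91 Å, is longer than C1-N4, 1.69 Å, and C2-N9 at the transition state of the formyl member, 1.91 Å, is longer than C1-N4, 1.62 Å. How evenly do the two bonds change? The synchronicity at the transition state of the chloro member, 0.77, is larger than that at the transition state of the formyl member, 0.62. Where on the path do these saddle points lie? The transition state is early in both members. And where does the step end, once dinitrogen has gone? The reaction energy in electronic energy between the separate, relaxed molecules of the two sides at ωB97M-V/def2-TZVP//B3LYP-D3(BJ)/def2-SVP in the gas phase for the chloro member, -40.8 kcal/mol, is lower than that for the formyl member, -39.1 kcal/mol.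

Does the barrier go along with the C1-N4 distance at the transition state? In this pair the lower barrier in electronic energy above the reactant at its lowest located minimum at ωB97M-V/def2-TZVP//B3LYP-D3(BJ)/def2-SVP in the gas phase goes with the shorter C1-N4 distance at the transition state.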